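I begin with what is drawn. One partner is `C[CH2:4][OH:5]`. Its C4 carries a methyl group, the oxygen O5 and the hydrogen H4, and O5 carries H5. The other partner is `C/[N:7]=[CH:8]/c1cccc(C#N)c1`. Its N7 carries a methyl group, and C8 carries a benzene ring with a cyano group in the meta position. I write the step as `C[CH2:4][OH:5].C/[N:7]=[CH:8]/c1cccc(C#N)c1>>C[CH:4]=[O:5].C[NH:7][CH2:8]c1cccc(C#N)c1`.

The step drawn here, read from left to right, is an uncatalysed transfer of two hydrogens from an alcohol to an imine.

I count the changes. Two bonds form and two break. H4-C4 breaks and H4-C8 forms. O5-H5 breaks and H5-N7 forms. C4-O5 rises to a double bond and C8-N7 drops to a single bond.

How high should the climb be? The forecaster reasoned that the transfer would be hard without a metal or acid to polarise the imine. It reasoned that the hydride would leave a carbon only modestly activated by the oxygen. It thought that the ring conjugated to C8 would lower the electrophilicity at that carbon. It judged that the cyano group and the methyl group on N7 would help only modestly. It argued that a proton and a hydride moving in one act would demand a large distortion.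

And where should the step end? The forecaster reasoned that oxidising the alcohol would cost energy and that reducing the imine would repay a somewhat larger amount. It expected the loss of conjugation at the imine to trim that repayment. It concluded that the two would come close to cancelling and that the step would end modestly downhill.

Now I turn to the calculation. Here the level is ωB97M-V/def2-TZVP//B3LYP-D3(BJ)/def2-SVP in the gas phase, energies are told in electronic energy and a barrier is measured from the separated molecules, save where something else is named. The climb comes out as a 30.1 kcal/mol barrier at ωB97M-V/def2-TZVP//B3LYP-D3(BJ)/def2-SVP in the gas phase, in electronic energy, above the separated molecules. The blind forecast of 40.0 kcal/mol for the barrier in electronic energy above the separated molecules at ωB97M-V/def2-TZVP//B3LYP-D3(BJ)/def2-SVP in the gas phase came out 9.9 kcal/mol too high.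

I move the zero to the complex of the two partners. The climb now comes out as a 38.2 kcal/mol barrier at ωB97M-V/def2-TZVP//B3LYP-D3(BJ)/def2-SVP in the gas phase, in electronic energy, above the complex of the two partners.

I want the distance between the two zeros, and I take it at the geometry's own level. Counted from the complex of the two partners the barrier in electronic energy at B3LYP-D3(BJ)/def2-SVP in the gas phase is 13.5 kcal/mol higher than counted from the separated molecules. Keep basis-set superposition in mind: with a double-zeta basis, partners that sit close use each other's basis functions, so the complex and the saddle point both come out a few kcal/mol too low relative to the separated molecules.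

Next I keep the geometries and change the level. With the saddle point and the minima on both sides kept as optimised at B3LYP-D3(BJ)/def2-SVP, the barrier in electronic energy above the separated molecules in the gas phase comes to 20.0 kcal/mol at B3LYP-D3(BJ)/def2-SVP, 30.5 kcal/mol at M06-2X/def2-TZVP, 28.0 kcal/mol at ωB97X-D/def2-TZVP and 30.1 kcal/mol at ωB97M-V/def2-TZVP. I note two shifts against the geometry's own level. First, going from B3LYP-D3(BJ)/def2-SVP to M06-2X/def2-TZVP//B3LYP-D3(BJ)/def2-SVP, in electronic energy in the gas phase, raises the barrier, counted from the separated molecules, by 10.5 kcal/mol. Second, going from B3LYP-D3(BJ)/def2-SVP to ωB97X-D/def2-TZVP//B3LYP-D3(BJ)/def2-SVP, in electronic energy in the gas phase, raises the barrier, counted from the separated molecules, by 8.0 kcal/mol.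

Last, I change the surroundings. The barrier, counted from the separated molecules, moves by 0.8 kcal/mol on the way from the gas phase into a conductor-like polarizable continuum model of acetonitrile, at B3LYP-D3(BJ)/def2-SVP, in electronic energy: the two values count as about the same. Next, the barrier, counted from the separated molecules, moves by 0.5 kcal/mol on the way from the gas phase into the SMD (solvation model based on density) continuum model of acetonitrile, at B3LYP-D3(BJ)/def2-SVP, in electronic energy: the two values count as about the same. Then the barrier, counted from the separated molecules, moves by 0.5 kcal/mol on the way from the gas phase into a conductor-like polarizable continuum model of toluene, at B3LYP-D3(BJ)/def2-SVP, in electronic energy: the two values count as about the same. Finally, the barrier, counted from the separated molecules, moves by 0.5 kcal/mol on the way from the gas phase into the SMD (solvation model based on density) continuum model of toluene, at B3LYP-D3(BJ)/def2-SVP, in electronic energy: the two values count as about the same.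

Now I go to where the step leads. I get a -2.1 kcal/mol reaction energy at ωB97M-V/def2-TZVP//B3LYP-D3(BJ)/def2-SVP in the gas phase, in electronic energy, between the minima at the two ends of the path. The geometry's own level gives a 1.0 kcal/mol reaction energy at B3LYP-D3(BJ)/def2-SVP in the gas phase, in electronic energy, between the minima at the two ends of the path. The products show a -3.3 kcal/mol reaction energy at ωB97M-V/def2-TZVP//B3LYP-D3(BJ)/def2-SVP in the gas phase, in electronic energy, between the separate, relaxed molecules of the two sides. The blind forecast of -6.0 kcal/mol for the reaction energy in electronic energy between the separate, relaxed molecules of the two sides at ωB97M-V/def2-TZVP//B3LYP-D3(BJ)/def2-SVP in the gas phase came out 2.7 kcal/mol too low.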